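Question: which bonds form and which break in each of the two reactions drawn below, and how does the computed barrier of each read in the five kinds of energy, from electronic energy to free energy?

The first reaction is `[H]/[N:10]=[CH:7]/C[C:9](C)([C:14]#C)[OH:5]>>C#[C:14][CH:7](C[C:9](C)=[O:5])[NH2:10]`. C7-C14 forms, N10-H5 forms, C9-C14 breaks and O5-H5 breaks. Two bonds form and two bonds break. C9-O5 rises to a double bond, and C7-N10 drops to a single bond. The reactant is one open chain. At one end stands an imine: the carbon C7 is doubly bonded to the nitrogen N10, which bears one hydrogen. A methylene group joins C7 to C9. C9 is the carbon of a tertiary alcohol. It bears a methyl group, the hydroxyl group made of O5 and H5, and an ethynyl group attached through C14. In the reaction the ethynyl group leaves C9 and arrives at C7, and H5 leaves O5 and arrives at N10. The triple bond of the ethynyl group is drawn alike on both sides of the arrow. In the product, C9 and O5 make up a methyl ketone. C7 is now a saturated carbon that bears a primary amino group, the ethynyl group and one hydrogen. The hydroxyl group and the imine are gone; the ketone and the amine are what is new. At the transition state the reacting atoms C7, C14, C9, O5, H5 and N10 form a ring of six atoms.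

The second reaction is `C[O:11][C:12](=[O:13])/[CH:4]=[CH:1]/N>>C[O:11][C@H:1](N)[CH:4]=[C:12]=[O:13]`. C1-O11 forms and C12-O11 breaks. One bond forms and one bond breaks. C4-C1 drops to a single bond, and C12-C4 rises to a double bond. The reactant is a methyl ester. Its carbonyl carbon C12 bears the carbonyl oxygen O13 and the methoxy oxygen O11. C12 is bonded to C4, C4 is doubly bonded to C1, and C1 bears a primary amino group. In the reaction the methoxy group leaves C12 and arrives at C1. In the product, C12 holds two double bonds, one to C4 and one to O13. This group is a ketene. C1 is now a saturated carbon with the methoxy group, the amino group, one hydrogen and C4 around it, and it is drawn as a stereocentre. The ester and the alkene are gone; the ketene and a carbon that bears both an oxygen and a nitrogen are what is new. At the transition state four of the five named atoms, C1, O11, C12 and C4, form a ring, and C12-O13, a bond that is drawn alike on both sides and changes only in its computed order, lies outside it.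

Read off the drawings, the two reactions are alike in several points. In each, a group travels from one carbon to the carbon two places along the chain. In each, the carbon that is left ends with a double bond it did not have at the start, and the carbon that receives the group gives up a double bond. They also differ in many points. The travelling group is bound through carbon in the first reaction and through oxygen in the second reaction. The amino group is made in the first reaction and is carried through unchanged in the second reaction. The receiving double bond runs from carbon to nitrogen in the one case and from carbon to carbon in the other. What about hydrogen, and about the count of molecules on each side? On these points, one or more of the bonds that form or break in the first reaction end at a hydrogen atom, in the second reaction none does; both start from one molecule and end as one.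

How high does each barrier stand? All barriers here stand at ωB97M-V/def2-TZVP on geometries from B3LYP-D3(BJ)/def2-SVP in the gas phase; each barrier is counted from the minimum at the reactant end of the path. Zero-point and thermal terms come from the frequencies at B3LYP-D3(BJ)/def2-SVP, at 298.15 K. The barrier of the first reaction, kind by kind, in kcal/mol: 51.1 (electronic energy), 49.0 (with zero-point energy), 49.0 (enthalpy), 48.9 (free energy, harmonic, 1 atm), 49.0 (free energy, low modes after Grimme, 1 M). The second reaction's barrier in kcal/mol: electronic energy 50.3; with zero-point energy 49.1; enthalpy 48.4; free energy (harmonic, 1 atm) 50.4; free energy (low modes after Grimme, 1 M) 50.2.

Going from electronic energy to the value with zero-point energy, zero-point energy shifts the first reaction's barrier by -2.1 kcal/mol and the second reaction's by -1.2 kcal/mol; 0.9 kcal/mol lies between the two steps, and the lower one is the first reaction's. From enthalpy to free energy (harmonic, 1 atm) the second reaction's barrier shifts by +2.0 kcal/mol and the first reaction's by -0.1 kcal/mol; 2.1 kcal/mol lies between the two steps, and the higher one is the second reaction's. Where do the two zero-point steps stand among other computed reactions of their sort? Among the 2,900 computed reactions from one molecule with a hydrogen among the atoms whose bonds form or break the zero-point step has a median of -3.7 kcal/mol and its first and last tenth at -5.5 kcal/mol and -2.6 kcal/mol: the first reaction's, -2.1 kcal/mol, lies above the last. -1.2 kcal/mol is the second reaction's zero-point step; the 4,051 computed reactions from one molecule with no hydrogen among the atoms whose bonds form or break have a median of -1.8 kcal/mol, with the first tenth at -3.3 kcal/mol and the last at -0.8 kcal/mol: it lies between the two tenths. A move of the standard state from 1 atm to 1 M changes neither free-energy barrier: one species goes in and one saddle point comes out in each reaction. In electronic energy the two barriers lie within 1.0 kcal/mol of each other; in free energy (low modes after Grimme, 1 M) the second reaction's is the higher by 1.2 kcal/mol. As in 81 of 100 pairs of this kind, the reaction with a hydrogen among the atoms whose bonds form or break has the lower zero-point step.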